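`C[C:7]#[N+:4][O-:8].CO/[CH:9]=[CH:6]\C`

The bonds of this step change within a ring of five atoms, C7, N4, O8, C6 and C9, in the reaction `C[C:7]#[N+:4][O-:8].CO/[CH:9]=[CH:6]\C>>CO[C@H:9]1[C:7](C)=[N:4][O:8][C@H:6]1C`. As drawn, from left to right, this step is a 1,3-dipolar cycloaddition of a nitrile oxide to an alkene. C7 carries a methyl group, C9 a methoxy group and C6 a methyl group. C7-C9 is a new bond, and the new bond O8-C6 closes the ring. C9-C6 drops to a single bond. C7-N4, drawn as a triple bond on the left, is a double bond in the product. How high is the barrier on the way to this ring? And is that height one number, or does it depend on the kind of energy, the method and the surroundings?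

For the first number, the level is ωB97M-V/def2-TZVP//B3LYP-D3(BJ)/def2-SVP in the gas phase and the energies are given in electronic energy, unless something else is named; a barrier is counted from the separated molecules. The step has a 17.5 kcal/mol barrier in electronic energy above the separated molecules at ωB97M-V/def2-TZVP//B3LYP-D3(BJ)/def2-SVP in the gas phase.

The vibrational zero point comes next. With it, the step has an 18.3 kcal/mol barrier in electronic energy with zero-point energy above the separated molecules at ωB97M-V/def2-TZVP//B3LYP-D3(BJ)/def2-SVP in the gas phase. Enthalpy is the following stage. Here the step has a 17.5 kcal/mol barrier in enthalpy above the separated molecules at ωB97M-V/def2-TZVP//B3LYP-D3(BJ)/def2-SVP in the gas phase. Free energy comes after that, first with every vibration treated as harmonic. The step then has a 30.2 kcal/mol barrier in free energy (harmonic, 1 atm) above the separated molecules at ωB97M-V/def2-TZVP//B3LYP-D3(BJ)/def2-SVP in the gas phase.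

In the treatment of low modes after Grimme, the entropy of each vibration lies between that of a harmonic oscillator and that of a free rotor, the softer vibrations coming closer to the rotor, while zero-point energy and enthalpy stay harmonic. With that treatment the step has a 30.3 kcal/mol barrier in free energy (low modes after Grimme, 1 atm) above the separated molecules at ωB97M-V/def2-TZVP//B3LYP-D3(BJ)/def2-SVP in the gas phase. The standard state is the remaining choice. A change of standard state gives a 28.3 kcal/mol barrier in free energy (harmonic, 1 M) above the separated molecules at ωB97M-V/def2-TZVP//B3LYP-D3(BJ)/def2-SVP in the gas phase and a 28.4 kcal/mol barrier in free energy (low modes after Grimme, 1 M) above the separated molecules at ωB97M-V/def2-TZVP//B3LYP-D3(BJ)/def2-SVP in the gas phase.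

How far does the height move with the method when the geometries stay the same? The barrier in electronic energy above the separated molecules in the gas phase, always with the saddle point and the minima on both sides as optimised at B3LYP-D3(BJ)/def2-SVP, comes to 13.3 kcal/mol at B3LYP-D3(BJ)/def2-SVP, 17.9 kcal/mol at M06-2X/6-311+G(d,p), 16.0 kcal/mol at PBE0-D3(BJ)/def2-TZVP, 17.0 kcal/mol at ωB97X-D/def2-SVP and 17.5 kcal/mol at ωB97M-V/def2-TZVP. One method at a time, in electronic energy in the gas phase, the change from B3LYP-D3(BJ)/def2-SVP to M06-2X/6-311+G(d,p)//B3LYP-D3(BJ)/def2-SVP raises the barrier, counted from the separated molecules, by 4.6 kcal/mol. In the same comparison, in electronic energy in the gas phase, the change from B3LYP-D3(BJ)/def2-SVP to PBE0-D3(BJ)/def2-TZVP//B3LYP-D3(BJ)/def2-SVP raises the barrier, counted from the separated molecules, by 2.7 kcal/mol, and in electronic energy in the gas phase, the change from B3LYP-D3(BJ)/def2-SVP to ωB97X-D/def2-SVP//B3LYP-D3(BJ)/def2-SVP raises the barrier, counted from the separated molecules, by 3.8 kcal/mol.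

The surrounding continuum is the final setting to vary. Going from the gas phase to a conductor-like polarizable continuum model of acetonitrile at B3LYP-D3(BJ)/def2-SVP, in electronic energy, raises the barrier, counted from the separated molecules, by 2.5 kcal/mol, and going from the gas phase to the SMD (solvation model based on density) continuum model of acetonitrile at B3LYP-D3(BJ)/def2-SVP, in electronic energy, raises the barrier, counted from the separated molecules, by 2.6 kcal/mol. In turn, going from the gas phase to a conductor-like polarizable continuum model of toluene at B3LYP-D3(BJ)/def2-SVP, in electronic energy, raises the barrier, counted from the separated molecules, by 1.4 kcal/mol, and going from the gas phase to the SMD (solvation model based on density) continuum model of toluene at B3LYP-D3(BJ)/def2-SVP, in electronic energy, raises the barrier, counted from the separated molecules, by 2.0 kcal/mol.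

Where does the step lead? The path ends in the five-membered ring of `CO[C@H]1C(C)=NO[C@H]1C`. For this product the calculation finds a -32.8 kcal/mol reaction energy in electronic energy between the minima at the two ends of the path at B3LYP-D3(BJ)/def2-SVP in the gas phase and a -41.8 kcal/mol reaction energy in electronic energy between the minima at the two ends of the path at ωB97M-V/def2-TZVP//B3LYP-D3(BJ)/def2-SVP in the gas phase.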